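The structures as drawn already frame the question. In `[N-:9]=[N+:5]=[O:3]` a three-atom chain runs from the terminal nitrogen N9 through the central nitrogen N5 to the terminal oxygen O3, with a negative formal charge on N9 and a positive one on N5. In `CC(C)(C)O/[CH:4]=[CH:2]\C` a double bond joins two carbons that each bear one hydrogen: C4 also carries the tert-butoxy group through its oxygen, and C2 also carries a methyl group. The two ends of the chain can meet the two alkene carbons in two ways, and each way closes a ring of five atoms.

One way is written `[N-:9]=[N+:5]=[O:3].CC(C)(C)O/[CH:4]=[CH:2]\C>>CC(C)(C)O[C@@H:4]1[N:9]=[N:5][O:3][C@@H:2]1C`: O3-C2 and N9-C4 form, giving `C[C@H:2]1[O:3][N:5]=[N:9][C@H:4]1OC(C)(C)C`. In that ring C4 carries the tert-butoxy oxygen and N9, whereas C2 carries the methyl group and O3. The other way is written `[N-:9]=[N+:5]=[O:3].CC(C)(C)O/[CH:4]=[CH:2]\C>>CC(C)(C)O[C@@H:4]1[O:3][N:5]=[N:9][C@@H:2]1C`: O3-C4 and N9-C2 form, giving `C[C@H:2]1[N:9]=[N:5][O:3][C@H:4]1OC(C)(C)C`. In that ring C4 carries the tert-butoxy oxygen and O3, whereas C2 carries the methyl group and N9. On both paths C2-C4 drops to a single bond and O3-N5 drops to a single bond.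

The forecaster reasoned that the tert-butoxy group would polarise the alkene, with C4 tolerating positive charge and C2 acting as the nucleophilic end. It reasoned that N9 would be the best partner for C2, with O3 the poorer bond-forming end. The forecaster expected that the path joining N9 to C2 and O3 to C4 would have the lower barrier. The forecaster judged that the two barriers would stand noticeably apart.

What follows is electronic energy at ωB97M-V/def2-TZVP on geometries from B3LYP-D3(BJ)/def2-SVP in the gas phase, with each barrier counted from the separated molecules, wherever nothing else is named. As to the ordering, the blind forecast that the tert-butoxy-bearing carbon at oxygen path would have the lower barrier holds: the barrier in electronic energy above the separated molecules at ωB97M-V/def2-TZVP//B3LYP-D3(BJ)/def2-SVP in the gas phase on the tert-butoxy-bearing carbon at oxygen path, 25.7 kcal/mol, is lower than that on the tert-butoxy-bearing carbon at nitrogen path, 30.2 kcal/mol. The blind forecast of 4.0 kcal/mol for the gap by which the tert-butoxy-bearing carbon at oxygen path would lie below the other, both barriers taken in electronic energy above the separated molecules at ωB97M-V/def2-TZVP//B3LYP-D3(BJ)/def2-SVP in the gas phase, came out 0.5 kcal/mol too small, which counts as a hit.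

The bonds that form give a way into each transition state, where the reacting atoms form a ring of five atoms. By bond order is meant the Wiberg bond order in the IAO basis, at B3LYP-D3(BJ)/def2-SVP. Taking the path with the tert-butoxy-bearing carbon at nitrogen, O3-C2 stands at 37% of its change in bond order at the transition state of the tert-butoxy-bearing carbon at nitrogen path, and N9-C4 stands at 42% of its change in bond order. Turning to the path with the tert-butoxy-bearing carbon at oxygen, O3-C4 stands at 26% of its change in bond order at the transition state of the tert-butoxy-bearing carbon at oxygen path, and N9-C2 stands at 46% of its change in bond order. Read bond by bond, at the transition state of the tert-butoxy-bearing carbon at oxygen path, N9-C2 is further along than O3-C4.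

With both saddle points described, the barrier in electronic energy above the separated molecules at ωB97M-V/def2-TZVP//B3LYP-D3(BJ)/def2-SVP in the gas phase of the tert-butoxy-bearing carbon at oxygen path lies 4.5 kcal/mol below that of the tert-butoxy-bearing carbon at nitrogen path, and the tert-butoxy-bearing carbon at oxygen path is favoured over the tert-butoxy-bearing carbon at nitrogen path, of the paths computed.

What sets the two saddle points apart can be taken one question at a time. Where do they stand along their paths? The transition state is early in both paths. How far have the forming bonds come at each? The mean share of their change in bond order that the two forming bonds have made at the transition state of the tert-butoxy-bearing carbon at nitrogen path, 40%, and that at the transition state of the tert-butoxy-bearing carbon at oxygen path, 36%, are about the same. How evenly do the two forming bonds share the change at each? The synchronicity at the transition state of the tert-butoxy-bearing carbon at nitrogen path, 0.93, is larger than that at the transition state of the tert-butoxy-bearing carbon at oxygen path, 0.71.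

The two rings can also be compared as products, each set against the separate starting molecules: the reaction energy in electronic energy between the separate, relaxed molecules of the two sides at ωB97M-V/def2-TZVP//B3LYP-D3(BJ)/def2-SVP in the gas phase on the tert-butoxy-bearing carbon at nitrogen path, -12.7 kcal/mol, is higher than that on the tert-butoxy-bearing carbon at oxygen path, -17.5 kcal/mol. A final comparison sets the two barriers side by side once more: the barrier in electronic energy above the separated molecules at B3LYP-D3(BJ)/def2-SVP in the gas phase on the tert-butoxy-bearing carbon at nitrogen path, 24.3 kcal/mol, is higher than that on the tert-butoxy-bearing carbon at oxygen path, 19.2 kcal/mol.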